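The forecaster's first thought on seeing the structures went to the strength of the two bonds at stake. The reaction as drawn is `C1C[C@H](N(C)C)CN1CCCOc1ccc(cc1)-c1ccc(C(=O)N2[C@@H](C)CC[C@@H:2]2C)cc1.c1ccc2c(C([N:5](C2=O)[O:7])=O)c1>>C(N1C[C@@H](N(C)C)CC1)CCOc1ccc(cc1)-c1ccc(C(=O)N2[C@@H](C)CC[C:2]2C)cc1.c12c(cccc1)C([N:5](C2=O)[OH:7])=O`. Read left to right, the step is a hydrogen atom transfer to the phthalimide N-oxyl radical. In the substrate C2 is a ring carbon that bears a methyl group and H2 and is bonded to the amide nitrogen; in the phthalimide oxyl O7 is bonded to N5. The C2-H2 bond breaks and the H2-O7 bond forms. The forecaster had the drawings, the bonds that change, the method and what was asked, and no number.

The forecaster judged the new oxygen-hydrogen bond to be relatively weak for its class. The forecaster thought that the tertiary C2-H2 bond next to nitrogen was weakened as well. It reasoned that the methyl group, the ring carbons and the nitrogen lone pair would stabilise the radical. The step should therefore be close to thermoneutral, perhaps slightly uphill. The forecaster argued that the amide carbonyl would draw the nitrogen lone pair away and weaken this stabilisation. The polar match with the electrophilic oxyl was expected to be only moderate. The methyl on C2 was expected to stand roughly perpendicular to the amide plane, which would leave C2-H2 poorly aligned with the nitrogen pi system. Planarising C2 would add a further penalty, and the tertiary centre should hinder approach of the radical. These effects should raise the barrier somewhat. The forecaster assumed that the entropy loss at the saddle point would be small. Zero-point loss in the transferring mode should bring the free energy barrier below the electronic value. For such a transfer the forecaster expected an almost symmetric transition state with a near-linear arrangement at H2. The forecaster reasoned that the intrinsically shorter oxygen-hydrogen bond and the slightly uphill step would place H2 a little closer to O7.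

Barriers are counted from the two partners' complex, in gas-phase free energy (298 K and 1 atm, low modes after Grimme). Both geometries and energies rest on a neural network potential named OrbMol v2. The potential imitates ωB97M-V/def2-TZVPD. Electronic energies were corrected by a small network taught on related steps at the potential's target DFT level. The step comes with a reaction energy of 6.0 kcal/mol from one end of the path to the other, where the products lie together as one complex. At this level, and from complex to complex, the step is more uphill than forecast. The calculation assigns it a 23.2 kcal/mol barrier; the blind forecast of 14.0 kcal/mol for the barrier was 9.2 kcal/mol too low. The imide unit shows an N5-O7 separation of 1.25 Å in the path's first minimum, N5-O7 at 1.32 Å in the transition state and N5-O7 at 1.36 Å at the end of the path. At the carbon, the substrate has a C2-H2 separation of 1.09 Å at the reactant end of the path. The computed saddle point has C2-H2 of length 1.27 Å in the transition structure; the forecast of 1.30 Å for C2-H2 lay 0.03 Å too long. The product side of the oxygen has an H2-O7 separation of 0.99 Å at the product end. The computed saddle point has H2-O7 at 1.28 Å at the saddle point; the guess of 1.21 Å for H2-O7 turned out 0.07 Å too short. The start is one located arrangement of the partners, in one conformer, which need not be the lowest. Not drawn is a hydrogen bond at the end, from the former H2 to a carbonyl oxygen (three bonds from C2). Thermal terms were taken from the potential without the correction.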